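`[BH3-:8][NH3+:3].c1ccc([C:4](C2CC2)=[O:6])cc1`

The ketone carbon C4 carries a phenyl ring and a cyclopropyl ring, and it is double-bonded to O6. In the other partner, B8 and N3 are bonded to each other. B8 is drawn with a negative charge and carries H8, while N3 is drawn with a positive charge and carries H3. The step as drawn is `[BH3-:8][NH3+:3].c1ccc([C:4](C2CC2)=[O:6])cc1>>[BH2:8][NH2:3].c1ccc([C@@H:4](C2CC2)[OH:6])cc1`. The step drawn here, read from left to right, is a transfer of two hydrogens from an amine borane to a carbonyl group. The bonds H8-C4 and H3-O6 form, while H3-N3 and B8-H8 break. C4-O6 drops to a single bond.

What would one expect before seeing any number? The forecaster reasoned that the two hydrogens would move together in a single cyclic event. It assumed that no charged intermediates would be needed. The forecaster argued that the phenyl and cyclopropyl groups would both stabilise the ketone. Hydride delivery to C4 should then be a little harder than for an unconjugated ketone. Part of that conjugation should be lost at the transition state, and the forecaster reasoned that this would push the barrier up. The phenyl ring might give some of this back by stabilising negative character at C4. The forecaster concluded that the upward push would outweigh that help. Taking the hydrogens from the boron-nitrogen unit was expected to cost some energy. Adding them across the carbonyl should pay back clearly more, and the lost conjugation should trim that gain. The forecaster expected a downhill step on balance.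

How high is the climb? What follows is electronic energy at ωB97M-V/def2-TZVP on geometries from B3LYP-D3(BJ)/def2-SVP in the gas phase wherever nothing else is named, with each barrier counted from the separated molecules. The calculation gives the step an 8.7 kcal/mol barrier in electronic energy above the separated molecules at ωB97M-V/def2-TZVP//B3LYP-D3(BJ)/def2-SVP in the gas phase. The blind forecast of 26.0 kcal/mol for the barrier in electronic energy above the separated molecules at ωB97M-V/def2-TZVP//B3LYP-D3(BJ)/def2-SVP in the gas phase was 17.3 kcal/mol too high.

That figure is bare electronic energy. Zero-point energy comes next, with a 7.3 kcal/mol barrier in electronic energy with zero-point energy above the separated molecules at ωB97M-V/def2-TZVP//B3LYP-D3(BJ)/def2-SVP in the gas phase. Enthalpy gives a 6.4 kcal/mol barrier in enthalpy above the separated molecules at ωB97M-V/def2-TZVP//B3LYP-D3(BJ)/def2-SVP in the gas phase. Free energy then gives an 18.6 kcal/mol barrier in free energy (harmonic, 1 atm) above the separated molecules at ωB97M-V/def2-TZVP//B3LYP-D3(BJ)/def2-SVP in the gas phase. The treatment of the low vibrations leads to a 19.1 kcal/mol barrier in free energy (low modes after Grimme, 1 atm) above the separated molecules at ωB97M-V/def2-TZVP//B3LYP-D3(BJ)/def2-SVP in the gas phase. A standard state is the reference pressure or concentration at which each dissolved species is taken to stand when its free energy is counted. The change of standard state gives a 16.7 kcal/mol barrier in free energy (harmonic, 1 M) above the separated molecules at ωB97M-V/def2-TZVP//B3LYP-D3(BJ)/def2-SVP in the gas phase. Its counterpart for the other treatment of the low vibrations is a 17.2 kcal/mol barrier in free energy (low modes after Grimme, 1 M) above the separated molecules at ωB97M-V/def2-TZVP//B3LYP-D3(BJ)/def2-SVP in the gas phase.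

The two partners also meet in a complex at the reactant end of the path, and that minimum is a second place to start the count. Counted from there, the step shows a 19.3 kcal/mol barrier in electronic energy above the complex of the two partners at ωB97M-V/def2-TZVP//B3LYP-D3(BJ)/def2-SVP in the gas phase. The free-energy counterpart from the same start is a 17.7 kcal/mol barrier in free energy (low modes after Grimme, 1 atm) above the complex of the two partners at ωB97M-V/def2-TZVP//B3LYP-D3(BJ)/def2-SVP in the gas phase.

The step leads to `BN` beside the alcohol `O[C@@H](c1ccccc1)C1CC1`. The step shows a reaction energy in electronic energy between the minima at the two ends of the path at ωB97M-V/def2-TZVP//B3LYP-D3(BJ)/def2-SVP in the gas phase that comes to -11.5 kcal/mol. The geometry method shows a reaction energy in electronic energy between the minima at the two ends of the path at B3LYP-D3(BJ)/def2-SVP in the gas phase that comes to -8.7 kcal/mol. The calculation also has a reaction energy in electronic energy between the separate, relaxed molecules of the two sides at ωB97M-V/def2-TZVP//B3LYP-D3(BJ)/def2-SVP in the gas phase that comes to -16.2 kcal/mol. The blind forecast of -17.0 kcal/mol for the reaction energy in electronic energy between the separate, relaxed molecules of the two sides at ωB97M-V/def2-TZVP//B3LYP-D3(BJ)/def2-SVP in the gas phase was 0.8 kcal/mol too low, which counts as a hit.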